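Bonds to make and break in `C=[CH:8][C:9](=O)/[C:2](N)=[CH:1]/N>>C=[CH:8][C@:2]1(N)[C:9](=O)[C@H:1]1N`: C9-C1 and C2-C8 form, C9-C8 breaks. By its class are meant the steps of two public data sets, computed anew, that share its pattern of bonds formed, broken and changed in order between the same elements. In this step all four reacting atoms are carbons, and C2-C1 drops to a single bond.

The reactant is an open-chain ketone with C9 as its carbonyl carbon. C9 carries the oxygen and two carbon arms. One arm is a vinyl group, joined through its inner carbon C8, which bears one hydrogen and ends in a methylene carbon. In the other arm, C2 is bonded to C9, bears an amino group and is double-bonded to C1. C1 bears one hydrogen and a second amino group. As drawn, C9 and the amino group on C1 stand on opposite sides of the C2-C1 double bond.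

Now the bookkeeping at C9: it starts with bonds to the oxygen, C8 and C2, and ends with bonds to the oxygen, C1 and C2. The vinyl group leaves C9 and ends up on C2, still attached through C8. No hydrogen changes its carbon here, both amino groups stay where they are, and the methylene end stays double-bonded to C8. At the saddle point the reacting atoms form a ring of four atoms.

New in the product `C=[CH:8][C@:2]1(N)[C:9](=O)[C@H:1]1N` is a three-membered ring of C1, C2 and C9, a cyclopropanone with C9 as its carbonyl carbon. Outside the ring, C2 now bears the amino group and the vinyl group, C1 its amino group and hydrogen, and both are drawn as stereocentres.

Geometries from B3LYP-D3(BJ)/def2-SVP; on them electronic energies in the gas phase, barriers from the minimum at the reactant end of the path. At M06-2X/def2-TZVP this step's barrier is 89.6 kcal/mol, at ωB97M-V/def2-TZVP 90.7 kcal/mol: a move by +1.1 kcal/mol. Of its class 256 steps are computed alike: for them that move has a median of +0.8 kcal/mol, and eight of ten lie between -0.4 kcal/mol and +2.1 kcal/mol: this step lies inside that span. Add the class's median to a barrier at M06-2X/def2-TZVP: in eight of ten or more of these steps the sum lay within 1.3 kcal/mol of the barrier at ωB97M-V/def2-TZVP; on a next step of the class allow for as much. For this step the sum is 90.4 kcal/mol and the barrier at ωB97M-V/def2-TZVP 90.7 kcal/mol: 0.3 kcal/mol apart, within the allowance; taken as it is, the barrier at M06-2X/def2-TZVP misses that at ωB97M-V/def2-TZVP by 1.1 kcal/mol; this step is one of the 256 steps counted.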